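`CN=[C:1]=[N:2]COC.[O:9]=[CH:3][OH:8]`

The bonds N2-H8, C1-O9 and O8-H8 are those to be made or broken in the reaction as drawn, `CN=[C:1]=[N:2]COC.[O:9]=[CH:3][OH:8]>>C/N=[C:1](/[NH:2]COC)[O:9][CH:3]=[O:8]`. As drawn, from left to right, this step is an addition of a carboxylic acid to a carbodiimide over a ring of six, giving the O-acylisourea. The left side holds two molecules, neither of them charged. The carbodiimide `CN=[C:1]=[N:2]COC` has C1 at its centre, double-bonded to N2 and to a second nitrogen. N2 carries a methoxymethyl group, a methylene carbon linked through an ether oxygen to a methyl group, and the second nitrogen carries a methyl group of its own. The acid, formic acid `[O:9]=[CH:3][OH:8]`, has O9 as its carbonyl oxygen and O8 as its hydroxyl oxygen, with H8 on O8 and one hydrogen on C3. The right side holds one molecule, `C/N=[C:1](/[NH:2]COC)[O:9][CH:3]=[O:8]`, also drawn without charge. O8-H8 breaks, and the new bond N2-H8 places that hydrogen on N2. The new bond C1-O9 joins the former carbonyl oxygen of the acid to the central carbon of the carbodiimide, so O9 now bridges C1 and C3. N2-C1 drops to a single bond and O9-C3 drops to a single bond. C3-O8 rises to a double bond, and O8 is the carbonyl oxygen of the formyl group on the product side. Everything here is at B3LYP-D3(BJ)/def2-SVP in the gas phase, the geometries and harmonic frequencies too; in this class two molecules become one; both reaction energies are differences between the separate, relaxed molecules of the two sides, product side less reactant side; free energies are for ideal gases at 298.15 K, each species at 1 atm; the entropy term of a correction is minus that temperature times the change of entropy, so a loss of entropy gives it a plus sign. The electronic reaction energy of this step, -21.2 kcal/mol, becomes -5.6 kcal/mol in free energy: the correction amounts to +15.6 kcal/mol. +13.4 kcal/mol is the entropy term by itself: two freely moving molecules have become one, which trades translation and rotation for vibration; the rest of the correction, +2.2 kcal/mol, is zero-point energy and thermal enthalpy. Leaving the class aside and counting all 30,148 computed steps in which two molecules become one, none larger than 28 non-hydrogen atoms, the corrections centre on a median of +18.1 kcal/mol, with four in five between +16.0 kcal/mol and +19.8 kcal/mol; for a similar step of a class not counted here the rule by the count of molecules says: add 18.1 kcal/mol to its electronic reaction energy; margin 2.1 kcal/mol. That count is mostly of cycloadditions, though, and a whole class of any kind can lie outside its margin, often at about 15 kcal/mol. Within the class, over 71 counted steps, the correction has its median at +15.3 kcal/mol; +14.6 kcal/mol to +16.4 kcal/mol holds four of five; this step's own correction lies inside that range. For a further step of the class: add 15.3 kcal/mol to its electronic reaction energy to obtain the one in free energy; margin 1.1 kcal/mol, and at least four in five of the counted corrections lie that near the median; the two margins come from how far the corrections scatter; the error of the level itself is in neither. On this step, by the count of molecules alone, -21.2 kcal/mol plus 18.1 kcal/mol gives -3.1 kcal/mol, which lies 2.5 kcal/mol from the computed -5.6 kcal/mol: outside the count's margin of 2.1 kcal/mol. With the class known, -21.2 kcal/mol plus 15.3 kcal/mol comes to -5.9 kcal/mol, which leaves 0.3 kcal/mol to the computed -5.6 kcal/mol, inside the class's margin of 1.1 kcal/mol; here the class's rule comes nearer.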